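`COC(=O)[C:4]1=[C:3](C)[N:8](C)[C:10](=[O:1])[C:9]1=[O:6]>>COC(=O)[C:4](/[C:3](C)=[N:8]/C)=[C:9]=[O:6].[C-:10]#[O+:1]`

`CC(=O)[C:4]1=[C:3](C)[N:8](C)[C:10](=[O:1])[C:9]1=[O:6]>>CC(=O)[C:4](/[C:3](C)=[N:8]/C)=[C:9]=[O:6].[C-:10]#[O+:1]`

Taken from left to right as drawn, the one reaction is a loss of carbon monoxide from a pyrrole-2,3-dione to an imidoylketene and so is the other.

The methoxycarbonyl member and the acetyl member share one skeleton: on the left-hand side of each stands one molecule with a five-membered ring that holds one nitrogen and two adjacent carbonyl groups. The ring atoms are N8, C3, C4, C9 and C10, with O6 on C9 and O1 on C10, and a double bond joins C3 and C4. On the right-hand side of each stand two molecules, an open-chain imidoylketene and carbon monoxide. The same two bonds are gone in both reactions: N8-C10 and C10-C9 break, so C10 and O1 stand apart on the right-hand side as carbon monoxide, drawn with a triple bond. In the imidoylketene, N8-C3 rises to a double bond, C9-C4 rises to a double bond, and C4-C3 drops to a single bond. C3 and N8 make up the imidoyl unit; C4, C9 and O6 make up the ketene unit. The one group changed from member to member is the group on C4: methoxycarbonyl in the methoxycarbonyl member, acetyl in the acetyl member. On both sides it is bonded to C4, an atom whose bonds to C3 and C9 change.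

Right-hand side less left-hand side, taken between the separate, relaxed molecules of the two sides: that is either member's reaction energy; in the solvent model no structure is relaxed again: reactants and products stand as optimised in the gas phase; lower means further towards the negative; at 1.0 kcal/mol or less apart, two reaction energies are too close to call; what is compared throughout is the electronic reaction energy at B3LYP-D3(BJ)/def2-SVP.

In the gas phase, 41.9 kcal/mol is computed as the reaction energy of the methoxycarbonyl member, 45.1 kcal/mol as that of the acetyl member; the two differ by 3.2 kcal/mol, with the methoxycarbonyl member the lower.

The methoxycarbonyl member's reaction energy in a conductor-like polarizable continuum model of toluene amounts to 45.4 kcal/mol, the acetyl member's to 47.7 kcal/mol: the methoxycarbonyl member is lower in reaction energy by 2.3 kcal/mol.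

The difference, the acetyl member's reaction energy less the methoxycarbonyl member's, is itself a reaction energy: that of a formal exchange, the acetyl member's reaction run forwards and the methoxycarbonyl member's run backwards.

Putting the conductor-like model of toluene in place of the gas phase shifts the methoxycarbonyl member's reaction energy by +3.5 kcal/mol and the acetyl member's by +2.6 kcal/mol; the difference between the two changes by 0.9 kcal/mol, from +3.2 kcal/mol to +2.3 kcal/mol.

Within the class (202 counted pairs from 139 reactions), the median shift of a reaction energy is 2.3 kcal/mol in size, the median change of a difference 0.4 kcal/mol; eight in ten differences change by 0.8 kcal/mol or less; 150 pairs can be ranked in the gas phase, and in the conductor-like model of toluene the ranking is unchanged in 139, reversed in none and lost, as too close, in 11; that count includes this pair.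

On a further pair from this class, the difference in the conductor-like model of toluene can be put equal to the one in the gas phase, a rule that is off by 0.8 kcal/mol or less eight times out of ten; the lower member stays the lower in 139 of 150 pairs that can be ranked; the 0.4 kcal/mol of a difference compares with 2.3 kcal/mol for a reaction energy on its own: at least double; the counts compare one setting with the other and give no verdict on the continuum model.

For this pair the rule is off by 0.9 kcal/mol, a miss outside the 0.8 kcal/mol that covers eight pairs in ten; the methoxycarbonyl member stays the lower member, in the gas phase and in the conductor-like model of toluene.

How often such an estimate holds was counted on some computed cases of the class; for further cases it may hold less often.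

For steps of this kind the more reliable ωB97M-V/def2-TZVP puts the gas-phase reaction energy about 11 kcal/mol lower than B3LYP-D3(BJ)/def2-SVP does.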